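How high is the barrier that separates this aryl radical from its ring-closed form? The step is drawn as `C1C(C)(C)Oc2ccc3[C@H]4[C@H](c5c(OC4)[c:2]c(OC[CH:1]=[CH2:9])c(c5OC)CC=C(C)C)Oc3c2C=1>>C1[C@H:1]([c:2]2c(O1)c(c(c1[C@@H]3Oc4c(ccc5OC(C)(C)C=Cc54)[C@@H]3COc12)OC)CC=C(C)C)[CH2:9]`. As drawn, the step is an attack of an aryl radical on an allyl group that closes a five-membered ring. The reactant carries its radical on C2, a ring carbon with no hydrogen. One neighbour of C2 in the ring bears the allyloxy group, whose oxygen is joined to a methylene group and then to the alkene carbons C1 and C9. The other neighbour of C2 bears the oxygen of a fused ring. Further round the same ring stand a methoxy group and an unsaturated five-carbon chain, neither of them bonded to C1 or C2. One bond forms as drawn, C1-C2. C9-C1 falls to a single bond. The product carries its radical on C9, a methylene end, and C1 now bears C2, C9, the methylene group next to oxygen and one hydrogen. How far apart are C1 and C2 at the transition state, and how much has the alkene bond stretched there? The saddle point shows C1-C2 of length 2.38 Å at the saddle point and C9-C1 at 1.34 Å in the transition structure. Set beside it are C9-C1 at 1.32 Å at the reactant end of the path and C9-C1 at 1.48 Å at the product end of the path. The closed ring has a C1-C2 distance of 1.52 Å at the product end of the path. What remains is the energy. For the height of this step, counting starts at the reactant-side minimum, with gas-phase free energy (298 K, 1 atm, Grimme's treatment of low modes). The neural network potential OrbMol v2 provided geometries and energies. How high is the transition state? The calculation gives a barrier of 2.2 kcal/mol. And where does the step end? The closure comes with a -36.0 kcal/mol reaction energy from one end of the path to the other. The path was followed from one initial conformer. The potential imitates ωB97M-V/def2-TZVPD.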